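In `Clc1ccc(/[CH:6]=[S+:8]/[O-:2])cc1.CS[CH:1]=[CH2:7]>>CS[C@@H:1]1[C@H:6](c2ccc(Cl)cc2)[S:8][O:2][CH2:7]1` two bonds have to be made, C6-C1 and O2-C7. The two double bonds of the drawing give way to them: C6-S8 drops to a single bond, and C1-C7 drops to a single bond. C6 is the carbon that carries the chlorophenyl ring, C1 carries the methylthio group, and C7 is the methylene end of the alkene. On the left S8 bears a formal positive charge and O2 a formal negative one; in the product both are neutral. S8 stays between C6 and O2, and the atoms C1, C6, S8, O2 and C7 close into a five-membered ring.

The step drawn here, read from left to right, is a 1,3-dipolar cycloaddition of a sulfine (a thiocarbonyl oxide) to an alkene.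

The saddle point on this path is endo, with the methylthio group as the reference. How high does it stand? From where is that height counted, and how does the number change with the method used for the energy?

The height comes first, and it needs a convention: what follows is electronic energy at ωB97M-V/def2-TZVP on geometries from B3LYP-D3(BJ)/def2-SVP in the gas phase wherever nothing else is named, with each barrier counted from the separated molecules. The calculation finds a barrier in electronic energy above the separated molecules at ωB97M-V/def2-TZVP//B3LYP-D3(BJ)/def2-SVP in the gas phase that comes to 17.7 kcal/mol.

That settles one zero. What of the other? The minimum at the reactant end of the path is the complex of the two partners, and a count can start there as well. From this second zero the same saddle point has a barrier in electronic energy above the complex of the two partners at ωB97M-V/def2-TZVP//B3LYP-D3(BJ)/def2-SVP in the gas phase that comes to 24.6 kcal/mol.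

How far apart do the two zeros lie for the energies taken straight from the geometry optimisation? Counted from the complex of the two partners the barrier in electronic energy at B3LYP-D3(BJ)/def2-SVP in the gas phase is 10.4 kcal/mol higher than counted from the separated molecules. Keep basis-set superposition in mind: with a double-zeta basis, partners that sit close use each other's basis functions, so the complex and the saddle point both come out a few kcal/mol too low relative to the separated molecules.

What remains is the method. Now the method for the energy is what varies, and the atoms stay where they are. Keeping the structures of the saddle point and of the minima on both sides as B3LYP-D3(BJ)/def2-SVP gave them, the barrier in electronic energy above the separated molecules in the gas phase is 5.4 kcal/mol at B3LYP-D3(BJ)/def2-SVP, 14.7 kcal/mol at B3LYP-D3(BJ)/def2-TZVP, 9.2 kcal/mol at M06-2X/6-31G(d), 4.8 kcal/mol at PBE0-D3(BJ)/def2-SVP and 17.7 kcal/mol at ωB97M-V/def2-TZVP.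

How far does each of these stand from the method that made the geometries? First, going from B3LYP-D3(BJ)/def2-SVP to B3LYP-D3(BJ)/def2-TZVP//B3LYP-D3(BJ)/def2-SVP, in electronic energy in the gas phase, raises the barrier, counted from the separated molecules, by 9.3 kcal/mol. Second, going from B3LYP-D3(BJ)/def2-SVP to M06-2X/6-31G(d)//B3LYP-D3(BJ)/def2-SVP, in electronic energy in the gas phase, raises the barrier, counted from the separated molecules, by 3.8 kcal/mol. Third, going from B3LYP-D3(BJ)/def2-SVP to PBE0-D3(BJ)/def2-SVP//B3LYP-D3(BJ)/def2-SVP, in electronic energy in the gas phase, moves the barrier, counted from the separated molecules, by 0.6 kcal/mol, which counts as about the same.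

Where does the step lead once C6-C1 and O2-C7 stand? The path ends at the ring `CS[C@H]1COS[C@H]1c1ccc(Cl)cc1`. The step has a -27.1 kcal/mol reaction energy in electronic energy between the minima at the two ends of the path at ωB97M-V/def2-TZVP//B3LYP-D3(BJ)/def2-SVP in the gas phase. The same step shows a -29.4 kcal/mol reaction energy in electronic energy between the minima at the two ends of the path at B3LYP-D3(BJ)/def2-SVP in the gas phase.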